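Which bonds have to be made and which broken to get from one side to the other of `C/[N:6]=[CH:8]/[CH-:3][N+:1]#[C:7]c1ccccc1Cl>>C[n:6]1[cH:8][cH:3][n:1][c:7]1-c1ccccc1Cl`?

One bond has to be made, C7-N6, and as drawn none has to be broken outright. As drawn, from left to right, this step is a ring closure of a C-imidoyl nitrile ylide to an imidazole. On the left stands a single open-chain molecule, neutral overall, with two formal charges: a minus on C3, which carries one hydrogen, and a plus on N1. N1 is joined to C7 by a triple bond, C3 is joined to C8 by a single bond, and C8, which carries one hydrogen, is joined to N6 by a double bond. N6 and C7 are the two ends of this chain and the two atoms that meet. N6 carries a methyl group, and C7 carries a benzene ring with a chlorine atom on the ring carbon next to the point of attachment. On the right stands a single molecule as well, and it has no formal charges. The new bond C7-N6 closes a five-membered ring of N6, C8, C3, N1 and C7. C8-N6 drops to a single bond. C3-C8 rises to a double bond. C7-N1 drops to a double bond.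

A single level serves throughout, B3LYP-D3(BJ)/def2-SVP in the gas phase, for geometries and harmonic frequencies too; both reaction energies are differences between the reactant and the product, each at its lowest located minimum, product side less reactant side; throughout this class one molecule becomes another. In electronic energy the reaction energy is -57.7 kcal/mol, with zero-point energy -54.7 kcal/mol: this step's correction comes to +3.0 kcal/mol. The correction is a change in zero-point energy, the energy that every vibration keeps even at absolute zero: no molecule is gained or lost here, so the correction reflects stiffer or softer vibrations, not more or fewer of them. Over all 17,607 computed steps in which one molecule becomes another, whatever their class, none larger than 26 non-hydrogen atoms, the middle one of the corrections is 0.0 kcal/mol; four in five stay between -0.9 kcal/mol and +1.9 kcal/mol; without a class to go by, the rule by the count of molecules gives the estimate: the electronic reaction energy itself, with a margin of 1.9 kcal/mol. Narrowed to this class (77 counted steps) the median correction is +3.0 kcal/mol and four in five fall between +2.7 kcal/mol and +3.3 kcal/mol; the step told here stands inside that range. The class's own rule puts the reaction energy with zero-point energy of a further step of the class at its electronic reaction energy plus 3.0 kcal/mol, margin 0.3 kcal/mol, and at least four in five of the counted corrections lie that near the median; such a margin covers the correction alone and says nothing of how accurate either reaction energy is. This step by the count of molecules: -57.7 kcal/mol unchanged, against -54.7 kcal/mol from the calculation, a gap of 3.0 kcal/mol, outside the count's margin of 1.9 kcal/mol. The class's rule on this step: -57.7 kcal/mol plus 3.0 kcal/mol gives -54.7 kcal/mol, which is the computed value to the tenth; of the two the class's rule lands nearer. On the same geometries the more reliable ωB97M-V/def2-TZVP gives this step an electronic reaction energy of -66.6 kcal/mol.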